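The groups next to the metal are read from the step itself: `[Rh+2:3]<-1<-2<-3<-4(<-[c-]5(C)[c]4(C)[c]1(C)[c]3(C)[c]52C)([O:6]C(C(C)(C)C)=[O:4])<-[n:2]1c(-c2cccc(F)[cH:1]2)nc2cnccc2n1>>[Rh+2:3]<-1<-2<-3<-45(<-[n:2]6c(-c7cccc([c:1]57)F)nc5cnccc5n6)(<-[O:6]=C([OH:4])C(C)(C)C)<-[c]5([c]4(C)[c-]1([c]3([c]52C)C)C)C`. In the starting complex Rh3 bears pentamethylcyclopentadienyl and pivalate, and N2, a ring nitrogen of the fused heterocycle, completes the set. A neural network potential named OrbMol v2 gave the energies and coordinates. The aryl ring on that heterocycle carries fluorine, and C1 stands between the carbon bearing the heterocycle and the carbon bearing fluorine. In kind, the step is a metalation of an aromatic carbon by rhodium, with the proton passed to a bound carboxylate. In the drawing Rh3-C1 and H1-O4 form while C1-H1 breaks. The drawing leaves it out, but at the start C1 is in contact with Rh3. The start is the form with one arm of the carboxylate free, and the cost of reaching it from the chelate is not counted. The complex is a singly charged cation, treated without a counterion.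

The forecaster, given the structures, the kind of step and a remark on the starting form, and no number, reasoned that the one-armed pivalate was already the internal base, so no chelate arm had to open during the step. It judged that the contact of C1 with Rh3 had already paid much of the cost of bringing the arene to the metal. It took the fluorine beside C1 to make H1 more acidic and to stabilise the developing metal-aryl bond, and it counted the polarising cationic metal and the fairly good, electron-rich base on the same side, which pointed to a modest barrier. It still allowed for some strain from forming the metallacycle in a crowded coordination sphere. It pictured the saddle point as a six-membered arrangement with H1 shared between C1 and O4, the metal-carbon contact already advanced and the bond to H1 well stretched. For the final form it expected neutral pivalic acid held through its carbonyl oxygen O6, and it thought the fluorine-assisted metal-aryl bond strong enough to make the step slightly downhill.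

OrbMol v2 aims to copy ωB97M-V/def2-TZVPD; a small network taught at that level on like steps corrected its electronic energies. Zero-point energy is not part of the electronic energies, and a hydrogen moves in this step. Gas-phase electronic energy is meant, counted from the first minimum. The step passes over a 5.3 kcal/mol barrier. One initial conformer underlies the barrier. For the barrier the guess came to 10.0 kcal/mol, 4.7 kcal/mol too high. The step ends 13.1 kcal/mol below its start, leaving 18.4 kcal/mol for the reverse step. On end minus start the forecaster offered -3.0 kcal/mol, which is 10.1 kcal/mol too high.

The transfer runs through a ring of six atoms: Rh3, C1, H1, O4, the carboxyl carbon and O6. At the top of the barrier Rh3-C1 comes to 2.24 Å; it is 2.54 Å in the starting form and 2.04 Å in the final form. On Rh3-C1 at the transition state the forecaster gave 2.20 Å, which is 0.04 Å too short. C1-H1 is 1.09 Å in the starting form and 1.29 Å at the top of the barrier. The guess for C1-H1 at the saddle point, 1.36 Å, turned out 0.07 Å too long. At the top of the barrier H1-O4 is 1.37 Å, in the final form 0.98 Å. The angle C1-H1-O4 is 164° at the top of the barrier. Two further contacts belong to the metal. Rh3-O6 goes from 2.04 Å through 2.08 Å at the top of the barrier to 2.16 Å. Rh3-N2 stands at 2.10 Å at the top of the barrier, against 2.10 Å in the starting form and 2.09 Å in the final form. The new metallacycle has five members: Rh3, C1, the aryl carbon bearing the heterocycle, the heterocycle carbon attached to it, and N2. At the top of the barrier the angle N2-Rh3-C1 is 76°, in the final form 78°. In the final form O6 is the carbonyl oxygen of pivalic acid, and O4 carries the former H1. The angle O6-Rh3-C1 is 100° at the top of the barrier. Only this one step of the cycle was calculated.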